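`[H]/N=[C:3](/[CH:4]=[C:5](N)N)[CH2:7]C>>C[CH2:7][C:5](N)(N)[CH:4]=[C:3]=N` The reactant as drawn is an imine whose carbon bears an ethyl group and a vinyl arm ending in a carbon with two amino groups. In the product the ethyl group sits on that diamino carbon, and a cumulated carbon-carbon-nitrogen unit remains. One bond forms, C7-C5, and one breaks, C7-C3. The reacting atoms form a ring of four atoms at the transition state.

Bond by bond, the Wiberg order (IAO basis, at B3LYP-D3(BJ)/def2-SVP) at the reactant end of the path, then at the transition state, then at the product end: C7-C5 0.00, 0.29, 0.96; C7-C3 0.99, 0.35, 0.00; C3-C4 1.13, 1.59, 1.79; C5-C4 1.57, 1.04, 0.96. The methylene carbon of the ethyl group is held by C7-C3 to the imine carbon at the start and by C7-C5 to the diamino carbon at the end; of the bonds that form or break, C7-C3, which breaks, has come furthest at the transition state, 64% of its change in bond order, and C7-C5, which forms, least, 30%. Over the bonds that form or break (C7-C5 and C7-C3), and not over those that only change their order, the synchronicity at the transition state comes to 0.64; at 1 all of them would have gone through the same share of their change in bond order.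

The IAO charges on the labelled atoms, at B3LYP-D3(BJ)/def2-SVP, in e, again at the reactant end of the path, the transition state and the product end: C7 -0.26, -0.42, -0.26; C3 0.17, 0.22, 0.20; C4 -0.31, -0.37, -0.29; C5 0.24, 0.33, 0.25. C7 is the methylene carbon of the migrating ethyl group, with its methyl group attached throughout the step, and C7 is more negative at the transition state than at either end of the path: by 0.16 e than at the reactant end, by 0.16 e than at the product end. Taken together, the labelled atoms bear more charge, whatever its sign, at the transition state than at either end of the path. Added up over the changing bonds that end at one atom, the Wiberg orders at the reactant end of the path, at the transition state and at the product end come to: C7 (C7-C5 and C7-C3): 0.99, 0.64, 0.96, lowest at the transition state. Of every 100 labelled atoms, in the steps computed for this set as this one was, that have two or more changing bonds and are more negative at the transition state than at either end of the path, the sum of these bonds' orders is lowest at the transition state, by 0.10 or more against both ends, in 95, neither lowest nor highest by that much in 5, and highest in 0; C7 is one of the 95 with the lowest sum at the transition state. For the passage of the ethyl group from the imine carbon to the diamino carbon, the calculation gives a barrier in electronic energy above the minimum at the reactant end of the path at ωB97M-V/def2-TZVP//B3LYP-D3(BJ)/def2-SVP in the gas phase that comes to 82.9 kcal/mol.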